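`C[CH2:6][OH:7].c1ccc([C:2](C2CC2)=[O:3])cc1`

C2 carries a phenyl ring and a cyclopropyl ring, and a double bond joins it to O3. C6 carries a methyl group, H6 and O7, and O7 bears H7. The reaction as drawn is `C[CH2:6][OH:7].c1ccc([C:2](C2CC2)=[O:3])cc1>>C[CH:6]=[O:7].c1ccc([C@H:2](C2CC2)[OH:3])cc1`.

What has to change? The bonds H6-C2 and H7-O3 form, while H6-C6 and O7-H7 break. C2-O3 drops to a single bond, and C6-O7 rises to a double bond. The step drawn here, read from left to right, is an uncatalysed transfer of two hydrogens from an alcohol to a carbonyl group.

How high should the climb be? The forecaster reasoned that the barrier would be raised by the absence of any metal or acid to polarise the carbonyl group. It reasoned that H6 would have to travel between two carbons with little charge assistance. Conjugation with the phenyl and cyclopropyl groups should also make C2 less electrophilic and raise the barrier further.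

And what of the balance between the two sides? The forecaster expected the step to be uphill because hydrogenating an unconjugated aldehyde should release more energy than hydrogenating a conjugated ketone.

What does the calculation say about the climb? Unless something else is named, an energy here is an electronic energy at ωB97M-V/def2-TZVP on geometries from B3LYP-D3(BJ)/def2-SVP in the gas phase and a barrier is counted from the separated molecules. The calculation gives a barrier of 30.3 kcal/mol in electronic energy above the separated molecules at ωB97M-V/def2-TZVP//B3LYP-D3(BJ)/def2-SVP in the gas phase. The blind forecast of 46.0 kcal/mol for the barrier in electronic energy above the separated molecules at ωB97M-V/def2-TZVP//B3LYP-D3(BJ)/def2-SVP in the gas phase was 15.7 kcal/mol too high.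

From where else can the climb be counted? The two partners also form a complex, and that complex offers a second zero. This zero gives a barrier of 38.5 kcal/mol in electronic energy above the complex of the two partners at ωB97M-V/def2-TZVP//B3LYP-D3(BJ)/def2-SVP in the gas phase. The gap between the two zeros can also be stated at the level of the geometries. Counted from the complex of the two partners the barrier in electronic energy at B3LYP-D3(BJ)/def2-SVP in the gas phase is 12.4 kcal/mol higher than counted from the separated molecules. The depth of the complex is no sharp number here: in a double-zeta basis close partners borrow each other's basis functions, and that lowers both the complex and the transition state by a few kcal/mol against the separated molecules.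

How much hangs on the level of theory? One set of structures, the saddle point and the minima on both sides as optimised at B3LYP-D3(BJ)/def2-SVP, gives a barrier in electronic energy above the separated molecules in the gas phase of 22.0 kcal/mol at B3LYP-D3(BJ)/def2-SVP, 29.4 kcal/mol at M06-2X/def2-TZVP, 23.9 kcal/mol at PBE0-D3(BJ)/def2-TZVP, 25.1 kcal/mol at ωB97X-D/def2-SVP and 30.3 kcal/mol at ωB97M-V/def2-TZVP. Each shift starts from the level of the geometries. Going from B3LYP-D3(BJ)/def2-SVP to PBE0-D3(BJ)/def2-TZVP//B3LYP-D3(BJ)/def2-SVP, in electronic energy in the gas phase, raises the barrier, counted from the separated molecules, by 1.9 kcal/mol. In turn, going from B3LYP-D3(BJ)/def2-SVP to ωB97X-D/def2-SVP//B3LYP-D3(BJ)/def2-SVP, in electronic energy in the gas phase, raises the barrier, counted from the separated molecules, by 3.1 kcal/mol. Finally, going from B3LYP-D3(BJ)/def2-SVP to M06-2X/def2-TZVP//B3LYP-D3(BJ)/def2-SVP, in electronic energy in the gas phase, raises the barrier, counted from the separated molecules, by 7.4 kcal/mol.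

Where does the step lead? The path shows a reaction energy that comes to 5.2 kcal/mol in electronic energy between the minima at the two ends of the path at ωB97M-V/def2-TZVP//B3LYP-D3(BJ)/def2-SVP in the gas phase. The path also shows a reaction energy that comes to 7.2 kcal/mol in electronic energy between the minima at the two ends of the path at B3LYP-D3(BJ)/def2-SVP in the gas phase. The step has a reaction energy that comes to 6.6 kcal/mol in electronic energy between the separate, relaxed molecules of the two sides at ωB97M-V/def2-TZVP//B3LYP-D3(BJ)/def2-SVP in the gas phase. The blind forecast of 6.0 kcal/mol for the reaction energy in electronic energy between the separate, relaxed molecules of the two sides at ωB97M-V/def2-TZVP//B3LYP-D3(BJ)/def2-SVP in the gas phase was 0.6 kcal/mol too low, which counts as a hit.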